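When people quote the barrier of a step, which number do they mean, given that one saddle point can carry several?

Begin with the bonds, read from the drawn reaction, `FC(F)(F)c1cccc([C:3]#[N+:5][CH-:6][C:2](C2CC2)=[O:8])c1>>FC(F)(F)c1cccc(-[c:3]2[o:8][c:2](C3CC3)[cH:6][n:5]2)c1`. C3-O8 forms, and no bond breaks outright. That new bond closes a ring through C3, N5, C6, C2 and O8. C2-O8 drops to a single bond. C6-C2 gains double-bond character. C3-N5 is drawn triple on the left and stands in the ring on the right. The left structure holds a positive formal charge on N5 and a negative one on C6, and the right structure is neutral throughout. The cyclopropyl group stays on C2, and the aryl ring with its trifluoromethyl group stays on C3.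

As drawn, from left to right, this step is a ring closure of a C-acyl nitrile ylide to an oxazole.

That leaves questions open. How high is the saddle point between these two ends? Does that height depend on the kind of energy one quotes? What becomes of it when the level of theory changes on the same geometries, and what when a continuum medium comes in?

Fix a convention before any number appears: unless the sentence names something else, read every energy as electronic energy at ωB97M-V/def2-TZVP on geometries from B3LYP-D3(BJ)/def2-SVP in the gas phase and every barrier as measured from the minimum at the reactant end of the path. The calculation places this step at a 0.6 kcal/mol barrier above the minimum at the reactant end of the path, in electronic energy at ωB97M-V/def2-TZVP//B3LYP-D3(BJ)/def2-SVP in the gas phase.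

That is the bare starting rung, and the ladder of kinds of energy climbs from there. Next comes a 0.5 kcal/mol barrier above the minimum at the reactant end of the path, in electronic energy with zero-point energy at ωB97M-V/def2-TZVP//B3LYP-D3(BJ)/def2-SVP in the gas phase.

The enthalpy of activation is the enthalpy of the saddle point minus that of the starting minimum, each with its zero-point and thermal terms included. The enthalpy rung carries a -0.1 kcal/mol barrier above the minimum at the reactant end of the path, in enthalpy at ωB97M-V/def2-TZVP//B3LYP-D3(BJ)/def2-SVP in the gas phase.

Free energy brings a 1.5 kcal/mol barrier above the minimum at the reactant end of the path, in free energy (harmonic, 1 atm) at ωB97M-V/def2-TZVP//B3LYP-D3(BJ)/def2-SVP in the gas phase. A different treatment of the low modes gives a 1.1 kcal/mol barrier above the minimum at the reactant end of the path, in free energy (low modes after Grimme, 1 atm) at ωB97M-V/def2-TZVP//B3LYP-D3(BJ)/def2-SVP in the gas phase.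

Then comes the standard state. The harmonic treatment yields a 1.5 kcal/mol barrier above the minimum at the reactant end of the path, in free energy (harmonic, 1 M) at ωB97M-V/def2-TZVP//B3LYP-D3(BJ)/def2-SVP in the gas phase. The low-mode treatment yields a 1.1 kcal/mol barrier above the minimum at the reactant end of the path, in free energy (low modes after Grimme, 1 M) at ωB97M-V/def2-TZVP//B3LYP-D3(BJ)/def2-SVP in the gas phase.

Now hold the geometries fixed and turn to the level of theory. Level after level on the same structures (the saddle point and the minima on both sides, from B3LYP-D3(BJ)/def2-SVP), the barrier in electronic energy above the minimum at the reactant end of the path in the gas phase reads 1.0 kcal/mol at B3LYP-D3(BJ)/def2-SVP, 1.6 kcal/mol at M06-2X/6-31G(d), 1.2 kcal/mol at PBE0-D3(BJ)/def2-SVP, 1.5 kcal/mol at ωB97X-D/def2-TZVP and 0.6 kcal/mol at ωB97M-V/def2-TZVP.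

Each of these can also be read against the level that built the geometries. First, from B3LYP-D3(BJ)/def2-SVP to M06-2X/6-31G(d)//B3LYP-D3(BJ)/def2-SVP the barrier, counted from the minimum at the reactant end of the path, moves by 0.6 kcal/mol: the two values count as about the same; both barriers are in electronic energy in the gas phase. Second, from B3LYP-D3(BJ)/def2-SVP to PBE0-D3(BJ)/def2-SVP//B3LYP-D3(BJ)/def2-SVP the barrier, counted from the minimum at the reactant end of the path, moves by 0.2 kcal/mol: the two values count as about the same; both barriers are in electronic energy in the gas phase. Third, from B3LYP-D3(BJ)/def2-SVP to ωB97X-D/def2-TZVP//B3LYP-D3(BJ)/def2-SVP the barrier, counted from the minimum at the reactant end of the path, moves by 0.5 kcal/mol: the two values count as about the same; both barriers are in electronic energy in the gas phase.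

Four continuum cases remain, all on the level of the geometries. In the opening case, at B3LYP-D3(BJ)/def2-SVP, in electronic energy, a conductor-like polarizable continuum model of toluene in place of the gas phase moves the barrier, counted from the minimum at the reactant end of the path, by 0.9 kcal/mol: the two values count as about the same. In the second case, at B3LYP-D3(BJ)/def2-SVP, in electronic energy, the SMD (solvation model based on density) continuum model of toluene in place of the gas phase raises the barrier, counted from the minimum at the reactant end of the path, by 1.1 kcal/mol. In the third, at B3LYP-D3(BJ)/def2-SVP, in electronic energy, a conductor-like polarizable continuum model of acetonitrile in place of the gas phase raises the barrier, counted from the minimum at the reactant end of the path, by 1.7 kcal/mol. In the fourth, at B3LYP-D3(BJ)/def2-SVP, in electronic energy, the SMD (solvation model based on density) continuum model of acetonitrile in place of the gas phase raises the barrier, counted from the minimum at the reactant end of the path, by 1.6 kcal/mol.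

Where does the step lead? The ring closure has a reaction energy of -39.3 kcal/mol between the minima at the two ends of the path, in electronic energy at B3LYP-D3(BJ)/def2-SVP in the gas phase. It also has a reaction energy of -47.6 kcal/mol between the minima at the two ends of the path, in electronic energy at ωB97M-V/def2-TZVP//B3LYP-D3(BJ)/def2-SVP in the gas phase.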